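Student: Which bonds change in `[BH3-:5][NH3+:3].C/[N:1]=[CH:7]/CCC#N>>[BH2:5][NH2:3].C[NH:1][CH2:7]CCC#N`, and what is each molecule on either side?

Tutor: Two bonds have to be made, H3-N1 and H5-C7, and two have to be broken, H3-N3 and B5-H5. As drawn, from left to right, this step is a transfer of two hydrogens from an amine borane to an imine. On the left stands the amine borane, with three hydrogens on B5, H5 among them, and three on N3, H3 among them; B5 is drawn with a formal negative charge, N3 with a formal positive one, and B5-N3 joins them. Beside it stands the imine, whose N1 carries a methyl group and whose C7 carries one hydrogen and a chain of two methylene groups ending in a cyano group. C7-N1 drops to a single bond. On the right, H3 has passed to N1 and H5 to C7. N1 now belongs to a secondary amine, bonded to its methyl group, the former H3 and C7, and C7 is a methylene carbon with two hydrogens. The other product is B5 joined to N3, each with two hydrogens and drawn neutral.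

The comparison is of electronic energies in the gas phase; by reaction energy is meant the difference between the separate, relaxed molecules of the two sides; one set of geometries, optimised at B3LYP-D3(BJ)/def2-SVP, serves both levels. This step's reaction energy is -27.7 kcal/mol at B3LYP-D3(BJ)/def2-SVP and -27.3 kcal/mol at B3LYP-D3(BJ)/def2-TZVP: the reaction energy shifts by +0.4 kcal/mol. In this class, with 127 steps counted, the shift has a median of +1.1 kcal/mol, eight of ten from +0.5 kcal/mol to +1.8 kcal/mol; among those counted, this step lies under that span. As to a further step of the class, the class's rule gives its reaction energy at B3LYP-D3(BJ)/def2-TZVP as the one at B3LYP-D3(BJ)/def2-SVP plus 1.1 kcal/mol, allowing 0.7 kcal/mol (how far the span above reaches from its median); the margin tells how well the one level can stand in for the other in this class, not how accurate either is. Worked on this step, -27.7 kcal/mol plus 1.1 kcal/mol makes -26.6 kcal/mol, where B3LYP-D3(BJ)/def2-TZVP gives -27.3 kcal/mol, 0.7 kcal/mol away, inside the margin; a step beyond the span's end nearer the median can still lie inside the margin, which is the span's longer side.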